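The forecaster had the drawing, the bonds that change, the level and the medium; it had no number from the calculation. The step as drawn is `[C@@H:4]1([C@@H:6]([C@H](n2cnc3c2ncnc3N)O[C@@H]1C(N1CCN(CC(=O)O)CC1)=O)O)[O:2][C:8](=[O:5])C>>C[C:8](=[O:2])[OH:5].C(=O)(N1CCN(CC(=O)O)CC1)[C@H]1O[C@@H](n2c3ncnc(N)c3nc2)[C:6](O)=[CH:4]1`. Read left to right, the step is a loss of acetic acid from an acetate.

Here is what the drawing gives anyone who reads it. The reactant is built on a five-membered ring with one oxygen in it. O2 of the acetate is bonded to C4, and the neighbouring ring carbon C6 carries a hydroxyl group and H6. O5 is the carbonyl oxygen on C8. Two bonds break, O2-C4 and C6-H6, and one forms, O5-H6. On the product side C8-O5 becomes single, C8-O2 becomes a double bond, and C4-C6 rises to a double bond.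

The forecaster pictured O5 reaching over to take H6 from C6 while O2-C4 breaks. It judged that H6 lay on the same face as the acetate, so the ring would need no distortion. The forecaster expected the carbon-oxygen bond to run ahead of the proton transfer, with C4 taking on cationic character. It reasoned that the groups on either side of C4 would disfavour that positive charge, which should raise the barrier slightly. The hydroxyl on C6 should make H6 only slightly more acidic. The forecaster thought the product enol would give little driving force. From these points the forecaster concluded with one figure for the barrier. The forecaster expected the stretch in O2-C4 to be held back slightly because cation formation would be disfavoured. It reasoned that the proton would sit a little past the middle toward O5 because that oxygen should be strongly basic at the saddle point.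

Barriers start from the path's first minimum, in gas-phase electronic energy. OrbMol v2 (a neural network potential) supplied both energies and geometries. The potential was fitted to ωB97M-V in def2-TZVPD. A small network taught on like steps at the potential's target DFT level adjusted the electronic energies and left the geometries unchanged.

The step has an activation barrier of 50.3 kcal/mol; the blind forecast of 50.0 kcal/mol for the barrier came out 0.3 kcal/mol too low. It comes with a -2.1 kcal/mol reaction energy, from start to end of the path, where the products stay together as one complex. The barrier comes from a single starting conformer.

Now for the bonds themselves. GFN2-xTB yielded the Wiberg bond orders. Of the bonds that break and form, the calculation returns a C6-H6 bond order of 0.48 at the saddle point, an O2-C4 bond order of 0.30 and an O5-H6 bond order of 0.31. Around C8 there are a C8-O5 bond order of 1.45 and a C8-O2 bond order of 1.44. Between the two ring carbons stands a C4-C6 bond order of 1.30.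

The lengths come bond by bond. For the bond from carbon to hydrogen, the pair of values is C6-H6 measuring 1.09 Å in the path's first minimum and C6-H6 measuring 1.28 Å in the transition state. In the product, acetic acid has O5-H6 at 0.98 Å in the path's last minimum. The saddle point has O5-H6 measuring 1.38 Å. The forecast of 1.25 Å for O5-H6 ended up 0.13 Å too short. The ester carbon-oxygen bond in the reactant shows an O2-C4 distance of 1.44 Å at the path's reactant end. The optimised saddle point has O2-C4 measuring 2.02 Å in the transition structure, and the forecast of 2.15 Å for O2-C4 proved 0.13 Å too long. Zero-point energy is left out of the electronic energies, while a hydrogen moves in this step.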